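`C[C:6](F)=[CH2:3].Clc1ccc([C:5](=[O:10])[O:2][OH:9])cc1>>C[C@:6]1(F)[CH2:3][O:9]1.Clc1ccc([C:5]([OH:10])=[O:2])cc1`

`C[C:6](F)=[CH2:3].C1CCC([C:5](=[O:10])[O:2][OH:9])C1>>C[C@:6]1(F)[CH2:3][O:9]1.C1CCC([C:5]([OH:10])=[O:2])C1`

One class holds both reactions shown: taken from left to right as drawn, either one is an epoxidation of an alkene by a peracid (the Prilezhaev reaction).

One group separates the two reactions: C5 carries a 4-chlorophenyl group in the 4-chlorophenyl member and a cyclopentyl group in the cyclopentyl member. The left-hand side of each reaction holds an alkene and a peracid. The alkene has a methylene end, C3, and its other alkene carbon, C6, bears a methyl group and a fluorine. In the peracid, C5 bears O10 and is joined through O2 to O9, which carries H9. The right-hand side of each reaction holds an epoxide, whose ring is made up of C3, C6 and O9, and a carboxylic acid, in which C5 is bonded to O2 and O10.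

For both members, the right-hand side has three bonds that the left-hand side lacks: C3-O9, C6-O9 and H9-O10. Two bonds are gone: O9-H9 and O9-O2. C3-C6 drops to a single bond, C5-O10 drops to a single bond, and O2-C5 rises to a double bond.

The changed group stands on C5 on both sides, so it sits directly on an atom whose bonds change. In the 4-chlorophenyl member, the chlorine stands on the ring carbon opposite the one bonded to C5. On the right-hand side the changed group belongs to the carboxylic acid, and both members give one and the same epoxide.

Reaction energies are ranked with their signs, the more negative being the lower, and not ranked at 1.0 kcal/mol or less apart; the reaction energies compared are electronic ones, for the gas phase; a reaction energy is, for both members, the difference between the separate, relaxed molecules of the two sides, left-hand side subtracted from right-hand side; the structures of reactants and products were optimised once, at B3LYP-D3(BJ)/def2-SVP, and both levels use them.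

Taken at B3LYP-D3(BJ)/def2-SVP, the reaction energy is -52.4 kcal/mol in the 4-chlorophenyl member's case and -51.2 kcal/mol in the cyclopentyl member's; the two differ by 1.2 kcal/mol, with the 4-chlorophenyl member the lower.

At ωB97M-V/def2-TZVP, -54.1 kcal/mol is computed as the reaction energy of the 4-chlorophenyl member, -52.6 kcal/mol as that of the cyclopentyl member: the 4-chlorophenyl member is lower in reaction energy by 1.5 kcal/mol.

The difference, the cyclopentyl member's reaction energy less the 4-chlorophenyl member's, is what a formal exchange would cost or give: the cyclopentyl member's reaction forwards together with the 4-chlorophenyl member's backwards.

As the level changes, the 4-chlorophenyl member's reaction energy shifts by -1.7 kcal/mol, the cyclopentyl member's by -1.4 kcal/mol; with its sign, the difference is +1.2 kcal/mol before and +1.5 kcal/mol after the change, 0.3 kcal/mol apart.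

From 412 reactions of this class 570 pairs were formed and counted: the median sizes are 1.8 kcal/mol for the shift of a reaction energy and 0.2 kcal/mol for the change of a difference; in eight pairs out of ten the change stays at 0.5 kcal/mol or less; of 314 pairs with a lower member at B3LYP-D3(BJ)/def2-SVP, that member is still the lower at ωB97M-V/def2-TZVP in 289, the other one in none, and the call is too close in 25; this pair was itself counted.

If a further pair from the class is to be judged, the difference at B3LYP-D3(BJ)/def2-SVP serves as the estimate at ωB97M-V/def2-TZVP, to within 0.5 kcal/mol eight times out of ten; in 289 of the 314 ranked pairs the lower member stays the same; the 0.2 kcal/mol of a difference compares with 1.8 kcal/mol for a reaction energy on its own: at least double; the accuracy of either level is not what these counts test.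

The rule, applied to this pair, misses by 0.3 kcal/mol, within the 0.5 kcal/mol allowed; at B3LYP-D3(BJ)/def2-SVP as at ωB97M-V/def2-TZVP, the lower reaction energy belongs to the 4-chlorophenyl member.

How often such an estimate holds was counted on some computed cases of the class; for further cases it may hold less often.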